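`C[Si](C)(C)C/[N:6]=[CH:7]/[CH:1]=[N+:9]=[N-:5]`

N6-N5 is the one bond you have to make in `C[Si](C)(C)C/[N:6]=[CH:7]/[CH:1]=[N+:9]=[N-:5]>>C[Si](C)(C)C[n:6]1[cH:7][cH:1][n:9][n:5]1`, and no bond has to break. As drawn, from left to right, this step is a ring closure of an alpha-diazoimine to a 1,2,3-triazole.

Walk along the chain of the reactant with me, atom by atom. Where does it start? At a silicon atom carrying three methyl groups, joined through a methylene group to N6. That trimethylsilylmethyl group is the one group other than hydrogen on the whole chain, and it sits directly on N6, one of the two atoms of the new bond. N6 is the imine nitrogen, doubly bonded to C7. C7 carries one hydrogen and is joined by a single bond to C1. C1 carries one hydrogen as well, and it is the carbon of the diazo group: it is doubly bonded to N9, and N9 is doubly bonded to N5. What about formal charges? N9 bears the plus, N5 bears the minus, and neither nitrogen carries a substituent. So you have a run of five atoms, N6, C7, C1, N9, N5, with N6 at one end and N5 at the other.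

How many molecules take part? One. Every atom of the reactant is still there in the product, so nothing leaves and no partner comes in. What does the new bond do to the chain? It joins the two ends of that run. The product, `C[Si](C)(C)Cn1ccnn1`, has a ring of five atoms, three nitrogens and two carbons.

Where does each group end up? The methylene group stays on N6, which is now a ring nitrogen bonded to both C7 and N5. The hydrogens stay on C7 and C1. N9 and N5 remain bare of substituents, and the product as drawn carries no formal charges.

And the other bonds in the run? Write the triazole with alternating single and double bonds. In that writing, N6-C7 drops to a single bond, C7-C1 rises to a double bond, and C1-N9 drops to a single bond. N9-N5 stands there as a double bond, just as it is drawn in the reactant.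

A bond's progress is the share made of its change in Wiberg bond order from end to end of the path; the energies, electronic, in the gas phase, at B3LYP-D3(BJ)/def2-SVP, count from the minimum at the reactant end of the path. 7.3 kcal/mol is the barrier, -23.4 kcal/mol the reaction energy. The saddle point has N6-N5 at 2.29 Å (bond order 0.31). There the forming bond has come 20% of its way; in its class, 88 steps computed alike, the median is 20% and eight of ten lie between 16% and 23%: this step lies inside that span. These steps split at their median reaction energy, -20.4 kcal/mol: the more downhill half has its saddle points at a median of 19%, the other half at 22%: in this class the bonds have come less far at the saddle points of the more downhill steps; this step is of the more downhill half. Three classes computed alike, in the order of their median reaction energies, each with that median and with the median of how far the bonds have come at its saddle points: 35 steps of the kind a 1,3-dipolar cycloaddition of a nitrile ylide to an imine: -56.2 kcal/mol, 26%; this step's own class, 88 steps: -20.4 kcal/mol, 20%; 328 steps of the kind a loss of carbon monoxide from a furan-2,3-dione to an alpha-oxoketene: +19.0 kcal/mol, 68%. Eight of ten or more of the steps of this step's class keep within 4 points of its median; allow for as much on a next step of the class; less far the more downhill that next step is.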